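What has to happen to the bonds in `COC[CH2:9][C:4](C)(C)[N+:3](=[O:5])[O-:7]>>COC[CH:9]=[C:4](C)C.[N:3](=[O:5])[OH:7]`, and what barrier goes with that change?

Three bonds are drawn as changing: H9-O7 forms, while H9-C9 and C4-N3 break. The step drawn here, read from left to right, is a five-centre loss of nitrous acid from a nitroalkane. The reactant `COC[CH2:9][C:4](C)(C)[N+:3](=[O:5])[O-:7]` is a nitroalkane with an ether oxygen in its chain. C4 bears two methyl groups, N3 and C9, and carries no hydrogen. C9 is a methylene carbon: it bears H9, one further hydrogen and a methoxymethyl group. In the nitro group, N3 has a formal positive charge, O5 is joined to it by a double bond, and O7 is joined to it by a single bond and has the formal negative charge. The atoms H9, C9, C4, N3 and O7 form an unbroken chain in the reactant as drawn. C9-C4 rises to a double bond in the alkene `COC[CH:9]=[C:4](C)C`, where C9 now bears one hydrogen. N3 and O7 are neutral in nitrous acid `[O:5]=[N:3][OH:7]`, with the former H9 on O7.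

Geometries from B3LYP-D3(BJ)/def2-SVP; on them electronic energies in the gas phase, barriers from the reactant at its lowest located minimum. The barrier of this step: 42.4 kcal/mol at B3LYP/def2-SVP; 43.0 kcal/mol at B3LYP-D3(BJ)/def2-SVP; the move, +0.6 kcal/mol. The moves of 94 steps computed alike in its class have the median +0.4 kcal/mol; eight of ten of those steps lie between -0.3 kcal/mol and +1.1 kcal/mol: this step lies inside that span. In the median the class hardly moves, by +0.4 kcal/mol: what matters is the allowance; take what B3LYP/def2-SVP gives for the barrier of a next step computed alike, add the class's median, and the result estimates the B3LYP-D3(BJ)/def2-SVP barrier within an allowance of 0.7 kcal/mol: among the steps counted the allowance covered eight of ten or more. This step's own barriers, 42.4 kcal/mol at B3LYP/def2-SVP and 43.0 kcal/mol at B3LYP-D3(BJ)/def2-SVP, differ by 0.6 kcal/mol; once the median is added the distance is 0.2 kcal/mol (the sum: 42.8 kcal/mol): within the allowance. This step is one of the 94 steps counted.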